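What has to happen to the bonds in `C[C:6](=O)[O:7]/[C:5](C)=[CH:4]\[C:3](C(F)F)=[O:8]>>C[C:6](=O)[O:8]/[C:3](C(F)F)=[CH:4]\[C:5](C)=[O:7]`, and what becomes of the barrier of this step?

O8-C6 has to form and O7-C6 has to break. As drawn, from left to right, this step is a 1,5-shift of an acyl group between the two oxygens of an enol ester of a 1,3-dicarbonyl compound.

Start with the reactant, an open chain with no ring anywhere. Its acetyl group has C6 as the carbonyl carbon, and C6 carries a methyl group, its own carbonyl oxygen and a single bond to O7. O7 is the ester oxygen and links C6 to C5. C5 carries a methyl group and a double bond to C4. C4 carries one hydrogen and a single bond to C3. C3 is a ketone carbon: it carries a double bond to O8 and a difluoromethyl group. As drawn, O7 and C3 stand on the same side of the double bond between C5 and C4. The chain O7, C5, C4, C3, O8 has five atoms with an oxygen at each end, and C6 is bonded to one end in the reactant and to the other end in the product.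

Four further bonds change their order in the same step. C3-C4 rises to a double bond and C4-C5 drops to a single bond. O8-C3 drops to a single bond and C5-O7 rises to a double bond.

In the product, O8 is the ester oxygen, linking C6 to C3. C3 now bears the difluoromethyl group, O8 and the double bond to C4. C5 is now the ketone carbon, bearing its methyl group and O7 as the carbonyl oxygen.

Both barriers count from the reactant at its lowest located minimum, at B3LYP-D3(BJ)/def2-SVP in the gas phase, with geometries and harmonic frequencies of that level; in this class one molecule passes through the saddle point. Added here is the change in zero-point energy, the energy that a molecule's vibrations keep even at absolute zero. In electronic energy 13.1 kcal/mol, with zero-point energy 12.7 kcal/mol: this reaction's correction comes to -0.4 kcal/mol. Four in five of 213 counted reactions of the class show a correction from -0.9 kcal/mol to -0.3 kcal/mol, median -0.5 kcal/mol. Among these reactions a correction of -0.5 kcal/mol brought the electronic barrier to the one with zero-point energy, within a margin of 0.4 kcal/mol, in at least four cases in five. 13.1 kcal/mol less 0.5 kcal/mol leaves 12.6 kcal/mol; computed: 12.7 kcal/mol; the gap, 0.1 kcal/mol, lies inside the margin.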